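The bromo member: `Cl[B:3](Cl)[CH2:2]/[CH:6]=[CH:5]/Br>>Cl[B:3](Cl)[C@H:5](Br)[CH:6]=[CH2:2]`. The cyanomethyl member: `N#CC/[CH:5]=[CH:6]/[CH2:2][B:3](Cl)Cl>>N#CC[C@H:5]([CH:6]=[CH2:2])[B:3](Cl)Cl`. One class holds both reactions shown: taken from left to right as drawn, either one is a 1,3-borotropic shift of an allylboron compound.

Both members share the same reacting core: the boron atom B3 with its two chlorines, and the three-carbon chain C2, C6 and C5. On the left-hand side of each reaction, B3 is bonded to the methylene end C2, and the double bond lies between C6 and C5. On the right-hand side, B3 is bonded to C5, and the double bond lies between C2 and C6, with C2 as the methylene end of an alkene. The B3-C5 bond forms and the B3-C2 bond breaks. C2-C6 rises to a double bond, and C6-C5 drops to a single bond. The one group that differs stands on C5: a bromine atom in the bromo member, a cyanomethyl group in the cyanomethyl member. On both sides of each reaction this group is bonded directly to C5, an atom whose bonds change. In the cyanomethyl member, a methylene carbon stands between C5 and the cyano group.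

Both reaction energies are defined alike: the difference between the reactant and the product, each at its lowest located minimum, with the left-hand side subtracted; only the level changes; the reaction energies stay electronic and in the gas phase; the structures of reactants and products were optimised once, at B3LYP-D3(BJ)/def2-SVP, and both levels use them; lower means further towards the negative; at 1.0 kcal/mol or less apart, two reaction energies are too close to call. The bromo member has a reaction energy of 0.3 kcal/mol at M06-2X/def2-TZVP, the cyanomethyl member one of 2.2 kcal/mol; the difference comes to 1.9 kcal/mol, and the lower value belongs to the bromo member. The reaction energies at ωB97M-V/def2-TZVP are 0.2 kcal/mol (the bromo member) and 2.2 kcal/mol (the cyanomethyl member): a difference of 2.0 kcal/mol, and the bromo member lies lower. Run the cyanomethyl member's reaction forwards and the bromo member's backwards, on paper: the energy of that exchange is the cyanomethyl member's reaction energy less the bromo member's. The bromo member's reaction energy shifts by -0.1 kcal/mol between M06-2X/def2-TZVP and ωB97M-V/def2-TZVP; the cyanomethyl member's shifts by 0.0 kcal/mol; the difference reads +1.9 kcal/mol at M06-2X/def2-TZVP and +2.0 kcal/mol at ωB97M-V/def2-TZVP and so changes by 0.1 kcal/mol. Within the class (130 counted pairs from 95 reactions), signs aside, the median is 0.4 kcal/mol for a reaction energy's shift and 0.6 kcal/mol for a difference's change, and 1.0 kcal/mol bounds the change in eight pairs out of ten; 99 pairs can be ranked at M06-2X/def2-TZVP, and at ωB97M-V/def2-TZVP the ranking is unchanged in 95, reversed in none and lost, as too close, in 4; the pairs counted for the class include this pair. On a further pair from this class, the difference at ωB97M-V/def2-TZVP can be put equal to the one at M06-2X/def2-TZVP, a rule that is off by 1.0 kcal/mol or less eight times out of ten; the ranking is kept in 95 of 99 ranked pairs; here the difference is no steadier than a single reaction energy, whose median shift is 0.4 kcal/mol against 0.6 kcal/mol; whether either level is right in itself, these counts do not say. Held against that rule, this pair's difference changes by 0.1 kcal/mol, within the rule's 1.0 kcal/mol; at M06-2X/def2-TZVP as at ωB97M-V/def2-TZVP, the lower reaction energy belongs to the bromo member.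

How often such an estimate holds was counted on some computed cases of the class; for further cases it may hold less often.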